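The labels in `CC(C)[C:3](C)=[C:2]=O.[CH2:6]=[O:1]>>CC(C)[C@@:3]1(C)[C:2](=O)[O:1][CH2:6]1` mark the bonds to be made and the double bonds that end up single.

As drawn, from left to right, this step is a [2+2] cycloaddition of a ketene with a carbonyl compound to a beta-lactone.

The ketene is a chain of three atoms in a row: C3 is double-bonded to C2, and C2 is double-bonded to an oxygen that carries no label. C3 is the substituted end of that chain. It bears two carbon groups, a methyl group and an isopropyl group, and it holds no hydrogen. C2, the middle carbon, bears nothing beyond C3 and the unlabelled oxygen. The other molecule is formaldehyde: C6 is double-bonded to O1, and the only other atoms on C6 are two hydrogens. O1 bears nothing else.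

Two bonds form. C3-C6 is a new bond between the substituted end of the ketene and the carbon of formaldehyde. C2-O1 is a new bond between the middle carbon of the ketene and the oxygen of formaldehyde. C3-C2 drops to a single bond, and C6-O1 drops to a single bond. The double bond from C2 to the unlabelled oxygen stands on neither list of changes, and the methyl and isopropyl groups on C3 stay as drawn.

What is new in the product is a four-membered ring of C3, C2, O1 and C6. C3 now bears four carbons and is drawn as a stereocentre of one definite configuration, C2 bears O1 beside its double-bonded oxygen, and C6 is a methylene linking C3 to O1.

Barriers from the separated molecules, in electronic energy, in the gas phase, on geometries optimised at B3LYP-D3(BJ)/def2-SVP.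

The barrier of this step: 20.8 kcal/mol at B3LYP-D3(BJ)/def2-SVP; 23.5 kcal/mol at B3LYP-D3(BJ)/def2-TZVP; the move, +2.7 kcal/mol.

The class's own record, 357 steps computed alike: a median move of +3.0 kcal/mol, eight of ten from +2.2 kcal/mol to +4.1 kcal/mol: this step lies inside that span.

In eight of ten or more of these steps the class's median, added to the barrier at B3LYP-D3(BJ)/def2-SVP, gave the barrier at B3LYP-D3(BJ)/def2-TZVP to within 1.1 kcal/mol: on a next step of the class computed alike allow for that much.

Tried on this step: 23.8 kcal/mol expected, 23.5 kcal/mol found at B3LYP-D3(BJ)/def2-TZVP: off by 0.3 kcal/mol, inside the allowance.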